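Which atoms make up the ring in which the bonds change when nitrous oxide meets this alkene, and what does each of them carry?

The ring in which the bonds change holds five atoms at the saddle point, and you can pick them out of the labelled reaction: `[N-:9]=[N+:5]=[O:1].COC(=O)[C:4](OC(C)=O)=[CH2:2]>>COC(=O)[C@@:4]1(OC(C)=O)[N:9]=[N:5][O:1][CH2:2]1`. The step drawn here, read from left to right, is a 1,3-dipolar cycloaddition of nitrous oxide to an alkene.

Let us take the two molecules one at a time. Nitrous oxide, `[N-:9]=[N+:5]=[O:1]`, is a chain of three atoms with no hydrogen. Its end nitrogen N9 bears the formal negative charge, the middle nitrogen N5 bears the formal positive charge, and O1 stands at the other end. N9-N5 and O1-N5 are both drawn as double bonds, and the molecule as a whole is neutral.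

The alkene, `[CH2:2]=[C:4](OC(C)=O)C(=O)OC`, has its double bond between C2 and C4. C2 is a methylene end, with two hydrogens and no other group. C4 has no hydrogen. It bears two groups: a methyl ester group, joined through its carbonyl carbon, and an acetoxy group, joined through its oxygen.

Now to your question. Three of the five reacting atoms come from nitrous oxide, namely O1, N5 and N9, and two come from the alkene, namely C2 and C4. Two bonds form: O1-C2 joins the oxygen to the methylene end, and N9-C4 joins the end nitrogen to the carbon that bears both groups. O1-N5 drops to a single bond, and C2-C4 drops to a single bond. N9-N5 is drawn as a double bond on both sides of the arrow. Neither the ester group nor the acetoxy group has a bond that changes.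

The product is a neutral five-membered ring running C4, N9, N5, O1, C2, and its C4 bears N9, C2 and the two groups, drawn with one definite configuration.

Both barriers count from the separated molecules, at B3LYP-D3(BJ)/def2-SVP, with geometries and harmonic frequencies of that level, as ideal gases at 298.15 K and 1 atm each; in this class two molecules meet at the saddle point. From electronic to Gibbs free energy a barrier adds three changes: zero-point energy, thermal enthalpy, and entropy times minus the temperature. The barrier goes from 26.4 kcal/mol in electronic energy to 38.4 kcal/mol in free energy: by +12.0 kcal/mol. Two molecules become one unit at the saddle point, so free motion turns into vibration: the entropy term alone comes to +11.9 kcal/mol. In the 76 reactions counted for this class the median correction is +12.0 kcal/mol, four in five from +11.7 kcal/mol to +12.3 kcal/mol; here it lies inside that range. Among these reactions a correction of +12.0 kcal/mol brought the electronic barrier to the one in free energy, within a margin of 0.3 kcal/mol, in at least four cases in five. Here: 26.4 kcal/mol plus 12.0 kcal/mol makes 38.4 kcal/mol, against 38.4 kcal/mol computed: 0.0 kcal/mol apart, inside the margin.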